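The bonds to be made and broken in `C[S@:9](=[O:7])[CH2:5][CH2:8]c1ccc(OC(F)(F)F)cc1>>C[S:9][OH:7].FC(F)(F)Oc1ccc([CH:8]=[CH2:5])cc1` are three: H8-O7 forms, and H8-C8 and C5-S9 break. The step drawn here, read from left to right, is a sulfoxide syn elimination. The reactant is a single molecule, an open chain with a benzene ring at one end. S9 carries a methyl group, O7 and C5; the bond from sulfur to its oxygen is drawn double, and S9 is drawn with a defined configuration. C5 is a methylene carbon between S9 and C8. C8 is also a methylene carbon: it holds H8 and one further hydrogen, and its remaining bond goes to the six-membered benzene ring. That ring bears a trifluoromethoxy group, attached through its oxygen atom, para to C8. In the reactant, O7 and C8 are linked through S9 and C5. H8 passes from C8 to O7. The loss of C5-S9 divides the reactant into two molecules. One is the sulfenic acid `C[S:9][OH:7]`, in which S9 has a single bond to O7, O7 bears the former H8, and sulfur is drawn with no defined configuration. The other is the alkene `[CH2:5]=[CH:8]c1ccc(OC(F)(F)F)cc1`: C8-C5 rises to a double bond, C8 bears the aryl ring and one hydrogen, and C5 is a terminal methylene carbon. The structures are the gas-phase ones throughout, and a solvent model is laid on them in single-point calculations; every barrier here is an electronic energy at B3LYP-D3(BJ)/def2-SVP; as its zero a barrier has the reactant at its lowest located minimum. The barrier of this step is 23.7 kcal/mol in the gas phase, 24.8 kcal/mol in a conductor-like polarizable continuum model of toluene: the change of medium shifts the barrier by +1.1 kcal/mol. In the class as counted, 106 steps, this change of medium moves the barrier by +1.1 kcal/mol in the median; +0.4 kcal/mol to +1.6 kcal/mol covers eight of ten steps; this step, itself counted, lies within that span. If a further step of this class is in question, the class's rule gives that step's barrier in the conductor-like model of toluene as the one in the gas phase plus 1.1 kcal/mol; the margin that goes with the estimate is 0.7 kcal/mol, the span's greatest distance from the median; that margin is on the change of medium alone; more than half of the median shift is margin here (0.7 kcal/mol of 1.1 kcal/mol): the direction carries to a further step, the size much less so. For the step at hand, 23.7 kcal/mol plus 1.1 kcal/mol gives 24.8 kcal/mol, the very value computed in the conductor-like model of toluene, to the tenth; had nothing been added, 1.1 kcal/mol would lie between the two. This step's gas-phase barrier is better taken from ωB97M-V/def2-TZVP, which on the same geometries gives 34.8 kcal/mol.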